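Read from the drawing, `CC[C:2]#[N+:4][CH2-:8].C[C:6]#[C:9]c1cccc(F)c1>>CC[C:2]1=[N:4][CH2:8][C:6](C)=[C:9]1c1cccc(F)c1` places an ethyl group on C2, two hydrogens on C8, a methyl group on C6 and a meta-fluorophenyl group on C9. The step drawn here, read from left to right, is a 1,3-dipolar cycloaddition of a nitrile ylide to an alkyne. In the ylide `CC[C:2]#[N+:4][CH2-:8]`, the chain of reacting atoms runs from C8 through N4 to C2. C8 is a methylene end with the formal negative charge; N4 carries the formal positive charge and has C8 and C2 as its two neighbours; C2 is joined to N4 by a triple bond and has the ethyl group as its one other substituent. The alkyne `C[C:6]#[C:9]c1cccc(F)c1` offers the triple bond C9-C6. Its two ends differ as drawn: C6 bears the methyl group, while C9 bears the aryl ring, whose fluorine stands meta to the ring carbon attached to C9. Two bonds form: C2-C9 joins the ylide's ethyl-bearing end to the aryl-bearing end of the alkyne, and C8-C6 joins the methylene end to the methyl-bearing end. The product `CC[C:2]1=[N:4][CH2:8][C:6](C)=[C:9]1c1cccc(F)c1` contains a new five-membered ring of C2, N4, C8, C6 and C9, and it has no formal charges. In this ring, C9-C6 is a double bond, C2 bears the ethyl group and a double bond to the ring nitrogen, and C8 is a ring methylene. Gas phase, electronic energies, barriers from the separated molecules; the geometries come from B3LYP-D3(BJ)/def2-SVP. -0.7 kcal/mol: by so much this step's barrier moves from M06-2X/def2-TZVP, 9.3 kcal/mol, to ωB97M-V/def2-TZVP, 8.6 kcal/mol. Among the 143 steps of its class computed alike the median move is -0.4 kcal/mol; between -0.7 kcal/mol and 0.0 kcal/mol lie eight of ten: this step lies at the lower edge of that span. In the median the class hardly moves, by -0.4 kcal/mol: what matters is the allowance; what carries over to a next step computed alike is the barrier at M06-2X/def2-TZVP plus the class's median, with an allowance of 0.4 kcal/mol, as an estimate of the barrier at ωB97M-V/def2-TZVP: the sum lay that near in eight of ten or more of the steps counted. If nothing is added, this step's barrier at M06-2X/def2-TZVP is 0.7 kcal/mol off the one at ωB97M-V/def2-TZVP; the class's median added gives a sum of 8.9 kcal/mol, 0.3 kcal/mol away: within the allowance. None of the 143 steps counted is this step.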